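`C[N-:6][N+:1]#[C:9]C1CCCC1.[CH2:8]=[O:5]`

The reacting atoms N6, N1, C9, O5 and C8 form a ring of five atoms at the saddle point of the step `C[N-:6][N+:1]#[C:9]C1CCCC1.[CH2:8]=[O:5]>>C[N:6]1[N:1]=[C:9](C2CCCC2)[O:5][CH2:8]1`. As drawn, from left to right, this step is a 1,3-dipolar cycloaddition of a nitrile imine to a carbonyl group. In `C[N-:6][N+:1]#[C:9]C1CCCC1`, N6 carries a methyl group and a negative formal charge, N1 carries a positive formal charge, and C9 carries a cyclopentyl ring; `[CH2:8]=[O:5]` brings C8 and O5. C9-O5 and N6-C8 are the two new bonds. O5-C8 drops to a single bond. C9-N1, drawn triple in the reactant, is drawn double in the product. The saddle point and the minima on both sides were optimised at B3LYP-D3(BJ)/def2-SVP in the gas phase, and every other level is a single point on those structures. How high is the barrier at the level of the optimisation? What does each single point give for it? What reaction energy belongs to each level? And how far does each single-point barrier stand from the barrier of the optimisation?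

The setting, unless another is named: electronic energy, B3LYP-D3(BJ)/def2-SVP, the gas phase, with a barrier measured from the complex of the two partners. For the optimised structures the calculation gives a 5.0 kcal/mol barrier above the complex of the two partners, in electronic energy at B3LYP-D3(BJ)/def2-SVP in the gas phase. The single points start with a 4.5 kcal/mol barrier above the complex of the two partners, in electronic energy at B3LYP/6-31G(d)//B3LYP-D3(BJ)/def2-SVP in the gas phase. The next single point brings a 5.1 kcal/mol barrier above the complex of the two partners, in electronic energy at M06-2X/6-31G(d)//B3LYP-D3(BJ)/def2-SVP in the gas phase. The third yields a 3.6 kcal/mol barrier above the complex of the two partners, in electronic energy at PBE0-D3(BJ)/def2-SVP//B3LYP-D3(BJ)/def2-SVP in the gas phase. The fourth comes out with a 3.3 kcal/mol barrier above the complex of the two partners, in electronic energy at PBE0-D3(BJ)/def2-TZVP//B3LYP-D3(BJ)/def2-SVP in the gas phase. The fifth closes the series with a 6.0 kcal/mol barrier above the complex of the two partners, in electronic energy at ωB97X-D/def2-TZVP//B3LYP-D3(BJ)/def2-SVP in the gas phase.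

Now the two ends of the path, for the same levels in the same order. The optimised structures come with a -49.7 kcal/mol reaction energy between the minima at the two ends of the path, in electronic energy at B3LYP-D3(BJ)/def2-SVP in the gas phase. The first two single points give a -50.9 kcal/mol reaction energy between the minima at the two ends of the path, in electronic energy at B3LYP/6-31G(d)//B3LYP-D3(BJ)/def2-SVP in the gas phase and a -60.7 kcal/mol reaction energy between the minima at the two ends of the path, in electronic energy at M06-2X/6-31G(d)//B3LYP-D3(BJ)/def2-SVP in the gas phase. The next two give a -58.9 kcal/mol reaction energy between the minima at the two ends of the path, in electronic energy at PBE0-D3(BJ)/def2-SVP//B3LYP-D3(BJ)/def2-SVP in the gas phase and a -57.2 kcal/mol reaction energy between the minima at the two ends of the path, in electronic energy at PBE0-D3(BJ)/def2-TZVP//B3LYP-D3(BJ)/def2-SVP in the gas phase. The series ends with a -55.9 kcal/mol reaction energy between the minima at the two ends of the path, in electronic energy at ωB97X-D/def2-TZVP//B3LYP-D3(BJ)/def2-SVP in the gas phase.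

Each single-point barrier now stands beside the barrier of the optimised level, in the same order of levels. In the first case, set against B3LYP-D3(BJ)/def2-SVP, B3LYP/6-31G(d)//B3LYP-D3(BJ)/def2-SVP moves the barrier, counted from the complex of the two partners, by 0.5 kcal/mol: the two values count as about the same; both barriers are in electronic energy in the gas phase. In the second case, set against B3LYP-D3(BJ)/def2-SVP, M06-2X/6-31G(d)//B3LYP-D3(BJ)/def2-SVP moves the barrier, counted from the complex of the two partners, by 0.1 kcal/mol: the two values count as about the same; both barriers are in electronic energy in the gas phase. In the third case, set against B3LYP-D3(BJ)/def2-SVP, PBE0-D3(BJ)/def2-SVP//B3LYP-D3(BJ)/def2-SVP lowers the barrier, counted from the complex of the two partners, by 1.4 kcal/mol; both barriers are in electronic energy in the gas phase. In the fourth case, set against B3LYP-D3(BJ)/def2-SVP, PBE0-D3(BJ)/def2-TZVP//B3LYP-D3(BJ)/def2-SVP lowers the barrier, counted from the complex of the two partners, by 1.7 kcal/mol; both barriers are in electronic energy in the gas phase. In the fifth case, set against B3LYP-D3(BJ)/def2-SVP, ωB97X-D/def2-TZVP//B3LYP-D3(BJ)/def2-SVP moves the barrier, counted from the complex of the two partners, by 1.0 kcal/mol: the two values count as about the same; both barriers are in electronic energy in the gas phase.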